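The bonds to be made and broken are named by the atom labels of `C[c:6]1[cH:9][n:2]o[c:5]1N>>C[C:6]1=[CH:9][N:2]2O[C:5]21N`. A carbon-nitrogen bond forms, an aromatic carbon-carbon bond becomes a double bond, an aromatic carbon-carbon bond becomes a single bond, an aromatic carbon-nitrogen bond becomes a single bond, an aromatic carbon-oxygen bond becomes a single bond and an aromatic nitrogen-oxygen bond becomes a single bond: this pattern the step shares with the other members of its class, steps that start from one molecule, all from two public data sets, all recomputed at one level. For the class it counts which bonds change and which of them share an atom, nothing else in the molecule; no member has more than 10 non-hydrogen atoms. Reactant and product are isomers. The reactant is an isoxazole, a five-membered aromatic ring that runs through C5, C6, C9, N2 and an unlabelled oxygen, which closes back onto C5. C5 carries the amino group and is bonded to the ring oxygen. C6 carries the methyl group, C9 carries the one ring hydrogen, and N2 bears no substituent, its two ring neighbours being C9 and the oxygen. C5 and N2 are linked through the oxygen by one path and through C6 and C9 by the other. The one bond to be made joins these two atoms: C5-N2 forms across the ring. No bond marked in the reaction breaks. C5-C6 drops to a single bond, C9-N2 drops to a single bond, and C6-C9 rises to a double bond. The product is bicyclic: a three-membered ring of N2, the oxygen and C5 shares the new bond with a four-membered ring of N2, C9, C6 and C5. N2 and C5 are the two bridgehead atoms, N2 with three ring bonds and C5 with four single bonds, one of them to the amino group. In this class one molecule passes through the saddle point; its barriers here are measured from the minimum at the reactant end of the path, at B3LYP-D3(BJ)/def2-SVP, on that level's own geometries and harmonic frequencies, the gas ideal at 1 atm, 298.15 K. To reach a free energy of activation the electronic barrier is corrected for zero-point energy, for thermal enthalpy and, through minus the temperature times its change, for entropy. A correction of -1.4 kcal/mol leads from this step's barrier of 80.9 kcal/mol in electronic energy to 79.5 kcal/mol in free energy. Four in five of 32 counted steps of the class show a correction from -4.0 kcal/mol to -2.4 kcal/mol, median -3.5 kcal/mol; this step's correction lies over that range. With 3.5 kcal/mol taken off, the electronic barrier met the barrier in free energy within 1.1 kcal/mol in at least four of five counted steps; the same serves for a further step of the class. On this step the rule predicts 77.4 kcal/mol, the calculation finds 79.5 kcal/mol, 2.1 kcal/mol away, outside the margin.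

How often such an estimate holds was counted on some computed cases of the class; for further cases it may hold less often.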